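What the forecaster saw first: `O=C(C(F)(F)F)[C:7]1=[C:1](Cl)[C@@H:6]2CC[C@H:8]1[C:3]2=[O:5]>>[O+:5]#[C-:3].O=C(C(F)(F)F)[C:7]1=[CH:8]CC[CH:6]=[C:1]1Cl`. The forecaster reasoned that a very stable small molecule would leave here. The step drawn here, read from left to right, is a cheletropic loss of carbon monoxide from a cyclic ketone to a diene. I read the atoms before going on. C3 carries O5 and bridges C6 and C8. C1 bears the chlorine. C7 bears the trifluoroacetyl group. The ring of the product has six members. Two bonds break, C6-C3 and C8-C3. C6-C1 rises to a double bond, C7-C8 rises to a double bond, C3-O5 rises to a triple bond, and C1-C7 drops to a single bond.

Now the forecast. The forecaster reasoned that a conjugated diene would form as well. It expected the loss of the small molecule and the new conjugation to make the step strongly favourable. The forecaster concluded that the barrier would be easy to cross. The transition state was expected to come early, with both breaking bonds stretched only a little. The forecaster argued, mistakenly, that the trifluoroacetyl group on C7 could spread out the density appearing as C8-C3 lengthened; C7 is the middle carbon of the developing allyl unit, so density at C8 would spread to C1 rather than into that group. Chlorine on C1 should help C6 only weakly. On the forecaster's premise, C8-C3 should therefore stretch further than C6-C3.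

I want the saddle point itself. The calculation locates one with a single imaginary frequency of 487i cm-1. I take the bonds one at a time. For the bond to C6, the optimised structures have C6-C3 at 1.55 Å at the reactant end of the path and C6-C3 at 2.30 Å at the transition state. The forecast of 1.95 Å for C6-C3 was 0.35 Å too short. Now the bond to C8. Here I find C8-C3 at 1.54 Å at the reactant end of the path and C8-C3 at 1.99 Å at the transition state. The forecast of 2.15 Å for C8-C3 was 0.16 Å too long. I set the pair side by side: C8-C3 at the transition state, 1.99 Å, is shorter than C6-C3, 2.30 Å.

Lengths alone leave me short of the electrons, so I turn to bonding. For what follows, the charges are IAO charges and the bond orders are of Wiberg's kind, in the IAO basis, at B3LYP-D3(BJ)/def2-SVP. The breaking pair comes to C6-C3 with a bond order of 0.27 at the transition state and C8-C3 with a bond order of 0.45. In the ring I find C6-C1 with a bond order of 1.47, C7-C8 with a bond order of 1.29 and C1-C7 with a bond order of 1.27. The departing unit has C3-O5 with a bond order of 2.29. At the bridge carbon I note C3 with a charge of 0.40 e at the reactant end of the path, and then C3 with a charge of 0.21 e at the transition state.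

How far along is the saddle point? C6-C3 has made 70% of its change in bond order. C8-C3 has made 51% of its change in bond order. On average the two breaking bonds stand at 60% of their change in bond order. The blind forecast that the transition state would be early does not hold: the saddle point is late. C6-C3 is further along than C8-C3 at the transition state. The pair shows a synchronicity of 0.84 at the transition state. I look at the motion too. Of the stretching of the two breaking bonds in the imaginary mode, C6-C3 makes up 26%. Of the stretching of the two breaking bonds in the imaginary mode, C8-C3 makes up 74%. I commit to the shape of the route: the path runs in one stage.

Only the height remains. The level is ωB97M-V/def2-TZVP//B3LYP-D3(BJ)/def2-SVP in the gas phase and the energies are given in electronic energy, unless something else is named; a barrier is counted from the reactant at its lowest located minimum. Does the surrounding medium change the height? Going from the gas phase to the SMD (solvation model based on density) continuum model of acetonitrile at B3LYP-D3(BJ)/def2-SVP, in electronic energy, raises the barrier, counted from the reactant at its lowest located minimum, by 1.6 kcal/mol. And with the other continuum? Going from the gas phase to a conductor-like polarizable continuum model of acetonitrile at B3LYP-D3(BJ)/def2-SVP, in electronic energy, moves the barrier, counted from the reactant at its lowest located minimum, by 0.5 kcal/mol, which counts as about the same. I go through the methods last. Keeping the structures of the saddle point and of the minima on both sides as B3LYP-D3(BJ)/def2-SVP gave them, the barrier in electronic energy above the reactant at its lowest located minimum in the gas phase is 35.5 kcal/mol at B3LYP-D3(BJ)/def2-SVP, 40.5 kcal/mol at ωB97X-D/6-311+G(d,p), 43.3 kcal/mol at ωB97X-D/def2-SVP, 40.4 kcal/mol at ωB97X-D/def2-TZVP and 38.0 kcal/mol at ωB97M-V/def2-TZVP. The blind forecast of 17.0 kcal/mol for the barrier in electronic energy above the reactant at its lowest located minimum at ωB97M-V/def2-TZVP//B3LYP-D3(BJ)/def2-SVP in the gas phase was 21.0 kcal/mol too low.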